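Let us start with the bonds. In `[H]/N=[C:8](\[O:7]N)[NH:6][CH:2]=C` the bond C2-O7 forms, while N6-C2 breaks and C8-O7 breaks. Look at where these atoms stand in the drawn reactant. C8 carries both O7 and N6, and N6 carries the vinyl carbon C2. The oxygen therefore leaves C8 and takes up C2, and the vinyl group leaves N6. What comes out? Two molecules, `N=[C:8]=[NH:6]` and `C=[CH:2][O:7]N`. N6-C8 is drawn single in the reactant and double in the product, so it rises to a double bond. At the saddle point the reacting atoms C2, N6, C8 and O7 form a ring of four atoms.

The saddle point and the minima on both sides of it were optimised at B3LYP-D3(BJ)/def2-SVP. All other levels are single points on those geometries. You now have three questions. How high is the barrier? How far does the number differ when you read it at another level? And what does the dispersion term contribute?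

You need a convention before any energy: barriers are counted from the minimum at the reactant end of the path; unless something else is named they are given in electronic energy, in the gas phase, at B3LYP-D3(BJ)/def2-SVP.

Take the dispersion term to begin with: at B3LYP-D3(BJ)/def2-SVP, in electronic energy, the D3(BJ) dispersion term moves the barrier, counted from the minimum at the reactant end of the path, by 0.2 kcal/mol, which counts as about the same. Next comes a level with another basis set: set against B3LYP-D3(BJ)/def2-SVP, M06-2X/def2-TZVP//B3LYP-D3(BJ)/def2-SVP raises the barrier, counted from the minimum at the reactant end of the path, by 1.9 kcal/mol, both in electronic energy in the gas phase. And the remaining one? Here, set against B3LYP-D3(BJ)/def2-SVP, ωB97M-V/def2-TZVP//B3LYP-D3(BJ)/def2-SVP moves the barrier, counted from the minimum at the reactant end of the path, by 0.3 kcal/mol, which counts as about the same, both in electronic energy in the gas phase.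

Now you can take in the barriers themselves, in that same order of levels: with the saddle point and the minima on both sides kept as optimised at B3LYP-D3(BJ)/def2-SVP, the barrier in electronic energy above the minimum at the reactant end of the path in the gas phase comes to 83.7 kcal/mol at B3LYP-D3(BJ)/def2-SVP, 83.9 kcal/mol at B3LYP/def2-SVP, 85.6 kcal/mol at M06-2X/def2-TZVP and 84.0 kcal/mol at ωB97M-V/def2-TZVP.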